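`C[Si](C)(C)/[CH:9]=[CH:4]/[CH2:1][B:8](Cl)Cl`

As drawn, both reactants carry a boron atom, B8, with two chlorines on it, bonded to the methylene carbon C1; C1 is joined to C4, and C4 is double-bonded to C9. The trimethylsilyl member is `C[Si](C)(C)/[CH:9]=[CH:4]/[CH2:1][B:8](Cl)Cl` and the 3-chlorophenyl member is `Clc1cccc(/[CH:9]=[CH:4]/[CH2:1][B:8](Cl)Cl)c1`. The one change between them is the group on C9. For the trimethylsilyl member the step is drawn as `C[Si](C)(C)/[CH:9]=[CH:4]/[CH2:1][B:8](Cl)Cl>>C[Si](C)(C)[C@H:9]([CH:4]=[CH2:1])[B:8](Cl)Cl`. B8-C9 forms and B8-C1 breaks, while C1-C4 gains double-bond character and C4-C9 drops to a single bond. The varied group sits on C9, an atom that gains a bond.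

The forecaster reasoned that the aryl ring, conjugated with the C4-C9 double bond, would pull the reactant down in energy. It reasoned that much of that conjugation would be lost at the transition state, and that this would raise the barrier. The forecaster expected much weaker conjugation in the trimethylsilyl reactant. It argued that silicon on C9 should tolerate the pyramidal shape that a bridged geometry would need. It judged that the trimethylsilyl group would cost some energy as boron approached C9, but it concluded that the lost conjugation in the aryl case would weigh more. It concluded that the trimethylsilyl member would have the lower barrier, and it guessed the size of the gap.

The setting, unless another is named: electronic energy, ωB97M-V/def2-TZVP//B3LYP-D3(BJ)/def2-SVP, the gas phase, with a barrier measured from the reactant at its lowest located minimum. The blind forecast that the trimethylsilyl member would have the lower barrier holds: the barrier in electronic energy above the reactant at its lowest located minimum at ωB97M-V/def2-TZVP//B3LYP-D3(BJ)/def2-SVP in the gas phase for the trimethylsilyl member, 19.0 kcal/mol, is lower than that for the 3-chlorophenyl member, 22.5 kcal/mol. As for the size of the gap, the blind forecast of 2.0 kcal/mol for the gap by which the trimethylsilyl member would lie below the other, both barriers taken in electronic energy above the reactant at its lowest located minimum at ωB97M-V/def2-TZVP//B3LYP-D3(BJ)/def2-SVP in the gas phase, came out 1.5 kcal/mol too small, which counts as a hit. Going from the trimethylsilyl group to the 3-chlorophenyl group on C9, the barrier in electronic energy above the reactant at its lowest located minimum at ωB97M-V/def2-TZVP//B3LYP-D3(BJ)/def2-SVP in the gas phase of the 3-chlorophenyl member lies 3.5 kcal/mol above that of the trimethylsilyl member.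

With the transition states in view, the bond orders are of Wiberg's kind, in the IAO basis and the charges are IAO charges, at B3LYP-D3(BJ)/def2-SVP. The group stands on C9, and B8-C9 is the bond to take up. The share of its change in bond order that B8-C9 has made at the transition state of the 3-chlorophenyl member, 66%, is larger than that at the transition state of the trimethylsilyl member, 58%. The bond that breaks at C1 comes next. The share of its change in bond order that B8-C1 has made at the transition state of the 3-chlorophenyl member, 49%, is larger than that at the transition state of the trimethylsilyl member, 43%. At the transition state of the trimethylsilyl member, B8-C9 is further along than B8-C1, and at the transition state of the 3-chlorophenyl member, B8-C9 is further along than B8-C1. Along the path, the transition state is central in both members. At C9 itself, the charge on C9 at the transition state of the 3-chlorophenyl member, -0.19 e, is more positive than that at the transition state of the trimethylsilyl member, -0.47 e. The two members are about the same in the charge on B8 and the charge on C1, all at the transition state. Where the step ends is a separate matter: the reaction energy in electronic energy between the reactant and the product, each at its lowest located minimum at ωB97M-V/def2-TZVP//B3LYP-D3(BJ)/def2-SVP in the gas phase for the 3-chlorophenyl member, 4.4 kcal/mol, is higher than that for the trimethylsilyl member, -4.9 kcal/mol. One further pair of barriers closes the comparison: the barrier in electronic energy above the reactant at its lowest located minimum at B3LYP-D3(BJ)/def2-SVP in the gas phase for the trimethylsilyl member, 21.2 kcal/mol, is lower than that for the 3-chlorophenyl member, 26.0 kcal/mol.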